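The forecaster could see the structures and the bonds that change, and it could see no number of the calculation. The reaction as drawn is `CCC[C:3]#[N+:1][S-:9].c1cncc([C:4]#[CH:6])c1>>CCC[c:3]1[n:1][s:9][c:4](-c2cccnc2)[cH:6]1`. The step drawn here, read from left to right, is a 1,3-dipolar cycloaddition of a nitrile sulfide to an alkyne. Partner A is `CCC[C:3]#[N+:1][S-:9]`, which bears N1, C3 and S9, and partner B is `[CH:6]#[C:4]c1cccnc1`, which bears C4 and C6.

What do the structures settle by themselves? C3 carries the propyl chain and is joined to N1, and N1 is joined to S9. C4 carries the pyridine ring, and C6 is the terminal alkyne carbon with its hydrogen. The new bonds are C3-C6 and S9-C4. The product, `CCCc1cc(-c2cccnc2)sn1`, holds a five-membered ring with one nitrogen and one sulfur in it. The propyl chain and the pyridine ring come through the step unchanged, each now sitting on that ring. The drawings leave three things open: the height of the barrier, the two contact lengths at the transition state, and the place of the transition state on the path.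

How high should the barrier be? The forecaster reasoned that a nitrile sulfide would be a reactive and weakly stabilized dipole. It concluded that the barrier should be low.

How long should the two contacts be at the transition state? The forecaster reasoned that a large sulfur atom with its long bond to carbon would leave S9-C4 stretched well beyond the final bond. It expected C3-C6 to be the shorter contact of the two.

Where on the path should the transition state lie? The forecaster judged that the step would be strongly exothermic. It reasoned that the transition state should therefore come early, with both new bonds still long.

How high is the climb in the calculation? Barriers are counted from the separated molecules; unless something else is named they are given in electronic energy with zero-point energy, in the gas phase, at ωB97M-V/def2-TZVP//B3LYP-D3(BJ)/def2-SVP. Split into the cost of deforming each partner and the attraction between them, the 11.4 kcal/mol of electronic energy to distort partner A, the 6.6 kcal/mol of electronic energy to distort partner B and the electronic interaction energy of -12.2 kcal/mol between them add up to the barrier of 5.8 kcal/mol in electronic energy above the separated molecules at B3LYP-D3(BJ)/def2-SVP in the gas phase. With the larger basis and the zero-point term in place, the calculation arrives at a barrier in electronic energy with zero-point energy above the separated molecules at ωB97M-V/def2-TZVP//B3LYP-D3(BJ)/def2-SVP in the gas phase that comes to 11.8 kcal/mol. The blind forecast of 11.5 kcal/mol for the barrier in electronic energy with zero-point energy above the separated molecules at ωB97M-V/def2-TZVP//B3LYP-D3(BJ)/def2-SVP in the gas phase lies 0.3 kcal/mol under the calculated value and counts as a hit.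

What do the two contacts measure? The optimised saddle point has C3-C6 measuring 2.23 Å at the transition state. The forecast of 2.25 Å for C3-C6 is 0.02 Å longer than the calculated value and counts as a hit. On the sulfur side of the forming ring, the same structure has S9-C4 measuring 2.92 Å. The forecast of 2.55 Å for S9-C4 is 0.37 Å shorter than the calculated value. For scale, the calculation has C3-C6 measuring 1.43 Å at the product end of the path and S9-C4 measuring 1.74 Å.

Which pairing of frontier orbitals has the narrower gap? The orbitals of the two separate partners can be set side by side, each occupied level against the empty level of the other molecule. The gap from the HOMO of partner B to the LUMO of partner A at B3LYP-D3(BJ)/def2-SVP, 6.7 eV, is larger than the gap from the HOMO of partner A to the LUMO of partner B at B3LYP-D3(BJ)/def2-SVP, 4.2 eV.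

How much charge crosses between the partners on the way up? The charges are IAO charges and the bond orders are of Wiberg's kind, in the IAO basis, at B3LYP-D3(BJ)/def2-SVP. Partner A has given up 0.06 e of charge at the transition state, and partner B has taken up 0.06 e of charge at the transition state. The sulfur atom, drawn with the formal negative charge, shows a charge of -0.15 e on S9 at the reactant end of the path and a charge of -0.01 e on S9 at the transition state.

How far have the bonds come at the saddle point? The two new contacts carry a C3-C6 bond order of 0.25 and an S9-C4 bond order of 0.16. The two multiple bonds of the starting molecules stand at a C3-N1 bond order of 2.21 and a C6-C4 bond order of 2.57. C3-C6 has covered 20% of the way to its product bond order, and S9-C4 has covered 14% of the way to its product bond order. On average the two forming bonds stand at 17% of their change in bond order. The blind forecast that the transition state would be early holds: the transition state is early.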